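Notes to self on the methyl azide plus pentenal cycloaddition, worked from the drawings.

Start with what sits where. The azide is `C[N:4]=[N+:9]=[N-:2]`: three nitrogens in a row, with the methyl group on N4, the formal positive charge on the middle atom N9 and the formal negative charge on the free end N2. The alkene partner is `CC/[CH:6]=[CH:8]/C=O`: C6 carries the ethyl group, C8 carries the aldehyde group, and the double bond between them is drawn trans. The product is `CC[C@H:6]1[N:4](C)[N:9]=[N:2][C@@H:8]1C=O`, a ring of five atoms made of the three nitrogens and the two alkene carbons. In it the methyl-bearing N4 is attached to the ethyl-bearing C6, and N2 is attached to C8, the carbon next to the aldehyde group.

Bond bookkeeping from the drawings. N4-C6 forms and N2-C8 forms; these are the two new bonds that close the ring. C6-C8 drops to a single bond. N4-N9 drops to a single bond as well. Both formal charges of the azide are gone in the product. The reacting atoms make a ring of five atoms at the transition state, and there the calculation has the aldehyde carbonyl group s-cis to the reacting C6-C8 double bond.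

Questions to carry along the path. How high is the climb? Where on the path does the transition state lie? How far have N4-C6 and N2-C8 each come at the points I look at, and where does each reach the midpoint of its change? Is there any stop on the way?

Conventions, said once: the level is B3LYP-D3(BJ)/def2-SVP in the gas phase and the energies are given in electronic energy, unless something else is named; a barrier is counted from the complex of the two partners. Also, by bond order is meant the Wiberg bond order in the IAO basis, by charge the IAO charge.

On the last question, the path runs in one stage.

Now walk from the reactant end. The thing to look at on the way up is the pair of nitrogen-carbon distances and what bond order each one carries. In the calculation, 24% into the stretch of the path in which the bonds change, the electronic energy at B3LYP-D3(BJ)/def2-SVP in the gas phase stands at 14.1 kcal/mol above the complex of the two partners; N4-C6 is 2.20 Å long (bond order 0.20), N2-C8 is 2.50 Å long (0.12).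

Next, the location of the top. The computed path says that the transition state lies at 42% of the stretch of the path in which the bonds change, and judged by how far the bond changes have come, the transition state is early.

For the two new bonds taken one by one: N4-C6 reaches half of its change at 47% of the stretch of the path in which the bonds change. For the other one, N2-C8 reaches half of its change at 59% of that stretch.

Past the top, the same two distances and bond orders are again what to read, now on the product side, along with the energy. There, 77% into the stretch of the path in which the bonds change, the electronic energy at B3LYP-D3(BJ)/def2-SVP in the gas phase stands at 1.5 kcal/mol above the complex of the two partners; N4-C6 is 1.59 Å long (bond order 0.85), N2-C8 is 1.94 Å long (0.68).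

That leaves the height of the climb itself. The path's own top corresponds to a barrier in electronic energy above the complex of the two partners at B3LYP-D3(BJ)/def2-SVP in the gas phase that comes to 16.9 kcal/mol. Single points on the same geometries yield a barrier in electronic energy above the complex of the two partners at ωB97M-V/def2-TZVP//B3LYP-D3(BJ)/def2-SVP in the gas phase that comes to 19.8 kcal/mol.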